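The benzyl member, as drawn: `O=c1o[cH:5][cH:2][cH:9][cH:1]1.c1ccc(C[CH:8]=[CH2:6])cc1>>O=C1O[C@H:5]2[CH:2]=[CH:9][C@@H:1]1[C@H:8](Cc1ccccc1)[CH2:6]2`

The cyclopropyl member, as drawn: `O=c1o[cH:5][cH:2][cH:9][cH:1]1.C1CC1[CH:8]=[CH2:6]>>O=C1O[C@@H:5]2[CH:2]=[CH:9][C@H:1]1[C@@H:8](C1CC1)[CH2:6]2`

The pair shown is made of two reactions of a single class: from left to right as drawn, a Diels-Alder reaction of a 2-pyrone with an alkene each time.

Same in both: one molecule on the left-hand side is the pyrone, a six-membered ring of the carbonyl carbon, the ring oxygen, C5, C2, C9 and C1. The other is an alkene with C8 double-bonded to the terminal carbon C6, and the right-hand side is a single bicyclic lactone. Two bonds form, C1-C8 and C5-C6, and no bond breaks as drawn. C1-C9 drops to a single bond, C2-C5 drops to a single bond, C9-C2 rises to a double bond, and C8-C6 drops to a single bond. On the right, C1 and C5 are the bridgehead carbons, joined by three two-atom bridges: C9 with C2, C8 with C6, and the carbonyl carbon with the ring oxygen.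

The changed group is the one on C8. In the benzyl member it is a methylene carbon carrying a phenyl ring; in the cyclopropyl member it is a three-membered carbon ring joined to C8 through one of its carbons. It stands on C8 on both sides, so it sits directly on an atom whose bonds change. On the right, that same atom also carries the new bond to C1. The phenyl ring of the benzyl member is one carbon away from C8.

Neither the level nor the medium changes: each number is a reaction energy at B3LYP-D3(BJ)/def2-SVP in the gas phase; the same structures, optimised at B3LYP-D3(BJ)/def2-SVP, are used for both kinds of energy, and the harmonic frequencies come from that level; which member has the lower, that is the more negative, reaction energy is said only for differences above 1.0 kcal/mol; either member's reaction energy is a difference between the separate, relaxed molecules of the two sides: right-hand side less left-hand side; the conditions behind a free energy are an ideal gas at 1 atm for each molecule, and 298.15 K; two molecules end as one in both reactions: translation and rotation are given up for vibration, a loss of entropy that the free energy counts and the electronic energy does not.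

The benzyl member's reaction energy in electronic energy amounts to -27.7 kcal/mol, the cyclopropyl member's to -25.6 kcal/mol: the benzyl member is lower in reaction energy by 2.1 kcal/mol.

The reaction energies in free energy are -8.8 kcal/mol (the benzyl member) and -7.0 kcal/mol (the cyclopropyl member); the two differ by 1.8 kcal/mol, with the benzyl member the lower.

The cyclopropyl member's reaction energy less the benzyl member's equals the energy of an exchange on paper, in which the cyclopropyl member's reaction runs forwards and the benzyl member's backwards.

The shifts from electronic energy to free energy are +18.9 kcal/mol (the benzyl member) and +18.6 kcal/mol (the cyclopropyl member); the difference was +2.1 kcal/mol and becomes +1.8 kcal/mol: a change of 0.3 kcal/mol.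

In this class, where 178 pairs of 125 reactions are counted, this change of the kind of energy shifts a reaction energy by 18.7 kcal/mol and the difference within a pair by 0.3 kcal/mol, median sizes; in eight pairs out of ten the difference changes by at most 0.7 kcal/mol; a lower member is named in electronic energy in 124 pairs; in free energy that member stays lower in 109, gives way in none, and the call is too close in 15; this pair is part of that count.

On a further pair from this class, estimate the difference in free energy by the one in electronic energy; eight times out of ten the two lie within 0.7 kcal/mol; the lower member stays the lower in 109 of 124 pairs that can be ranked; the 0.3 kcal/mol of a difference compares with 18.7 kcal/mol for a reaction energy on its own: at least double; what is measured is the change of the kind of energy, not the error of the harmonic treatment.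

Held against that rule, this pair's difference changes by 0.3 kcal/mol, within the rule's 0.7 kcal/mol; in electronic energy as in free energy, the lower reaction energy belongs to the benzyl member.

How often such an estimate holds was counted on some computed cases of the class; for further cases it may hold less often.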